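`CC[C:6]#[N+:9][N-:1]C.CS[C:3]#[CH:4]>>CC[c:6]1[n:9][n:1](C)[c:3](SC)[cH:4]1`

`CC[C:6]#[N+:9][N-:1]C.OC[C:3]#[CH:4]>>CC[c:6]1[n:9][n:1](C)[c:3](CO)[cH:4]1`

Read from left to right, both reactions drawn here are of one class: each is a 1,3-dipolar cycloaddition of a nitrile imine to an alkyne.

The single change between the two structures is the group on C3: the methylthio member carries a methylthio group there, bonded through sulfur, and the hydroxymethyl member carries a hydroxymethyl group, bonded through its carbon. The other reactant is the same nitrile imine in both reactions. Its chain of three atoms runs from C6, which bears an ethyl group, through N9 to N1, which bears a methyl group; N9 is drawn with a formal positive charge and N1 with a formal negative charge. Each alkyne is terminal: C3 and C4 are joined by a triple bond, and C4 carries hydrogen. Two new bonds form in each reaction, C6-C4 and N1-C3, and no bond is drawn as breaking. The C6-N9 and C4-C3 bonds, drawn triple in the reactants, remain as ring bonds in the product. The varied group stands directly on C3, an atom that gains a bond. Each product is a neutral pyrazole, a ring of five atoms in the sequence C6, N9, N1, C3, C4, with the ethyl group on C6, the methyl group on N1 and the varied group on C3.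

A barrier means, for both members, the height above the separated molecules; two barriers that lie 1.0 kcal/mol or less apart count as too close to call; no structure is optimised anew for either level: the geometries are those of B3LYP-D3(BJ)/def2-SVP; the kind of energy and the medium stay the same throughout: electronic energy, in the gas phase. At M06-2X/def2-TZVP the barrier is 5.9 kcal/mol for the methylthio member and 3.8 kcal/mol for the hydroxymethyl member, a gap of 2.1 kcal/mol with the hydroxymethyl member as the lower. At ωB97M-V/def2-TZVP, the methylthio member has a barrier of 4.7 kcal/mol and the hydroxymethyl member one of 2.5 kcal/mol; the gap is 2.2 kcal/mol, and the lower barrier is the hydroxymethyl member's. The methylthio member's barrier moves by -1.2 kcal/mol from M06-2X/def2-TZVP to ωB97M-V/def2-TZVP, the hydroxymethyl member's by -1.3 kcal/mol: the gap (the hydroxymethyl member's barrier less the methylthio member's) goes from -2.1 kcal/mol to -2.2 kcal/mol and so moves by 0.1 kcal/mol. Taking the counted pairs of the class together, 171 pairs of 185 reactions, the median size of a barrier's move is 1.5 kcal/mol, that of a gap's move 0.2 kcal/mol; 0.5 kcal/mol or less is the move of eight gaps in ten; of the 95 pairs with a called gap at M06-2X/def2-TZVP the order is the same at ωB97M-V/def2-TZVP for 88, the other way round for none and too close to call for 7; this pair is one of those counted. For a further pair of this class, the gap at M06-2X/def2-TZVP stands for the gap at ωB97M-V/def2-TZVP, give or take 0.5 kcal/mol in eight cases of ten; a single barrier is another matter: its median move, 1.5 kcal/mol, is at least twice the gap's, 0.2 kcal/mol; the 0.5 kcal/mol comes from the spread of the gaps' moves and says nothing of the error of either level. Worked on this pair: a move of 0.1 kcal/mol, within the allowance of 0.5 kcal/mol; the pair's order holds: the hydroxymethyl member has the lower barrier at M06-2X/def2-TZVP and at ωB97M-V/def2-TZVP.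

How often such an estimate holds was counted on some computed cases of the class; for further cases it may hold less often.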